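On the board we have two small molecules: a methylene carbon carrying two amino groups, and an amide made of a formyl group bonded to an amino group. Here is the whole step, with labels: `N[CH2:4]N.N[CH:7]=[O:5]>>N[C@@H:7]([OH:5])[CH:4](N)N`. As drawn, C4-C7 forms, H4-O5 forms and C4-H4 breaks, and the product is an alcohol. We read the reactant side with care, for at the reactant end of the path the two partners lie side by side in one complex.

In the order reactant end of the path, transition state, product end, the bonds that change have these Wiberg orders (IAO basis, at B3LYP-D3(BJ)/def2-SVP): C4-C7 0.00, 0.29, 0.93; H4-O5 0.00, 0.42, 0.86; C4-H4 0.94, 0.28, 0.00; C7-O5 1.72, 1.14, 0.97.

C4-H4 is the bond from the diamino carbon to one of its hydrogens, and C4-C7 joins that carbon to the formyl carbon; the reacting atoms form a ring of four atoms at the transition state. In the calculation, of the bonds that form or break, C4-H4, which breaks, has come furthest at the transition state, 71% of its change in bond order, and C4-C7, which forms, least, 31%.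

Atom by atom, the IAO charge, at B3LYP-D3(BJ)/def2-SVP, in e at the reactant end of the path, the transition state, the product end: C4 -0.01, -0.16, 0.07; H4 0.09, 0.33, 0.32; O5 -0.48, -0.60, -0.53; C7 0.32, 0.29, 0.20.

C4 is the carbon between the two amino groups, the atom that exchanges a hydrogen for a carbon neighbour. We find that at the transition state C4 is more negative than at the reactant end of the path, by 0.15 e, and than at the product end, by 0.23 e. H4 is the hydrogen that starts on this carbon and ends in the hydroxyl group, bonded to O5, the former carbonyl oxygen. The computed charges show that among the named atoms H4 has become more positive by 0.24 e on the way to the transition state, more than any other. Summed without regard to sign, the charge on the named atoms is larger at the transition state than at either end of the path.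

The Wiberg orders of an atom's own changing bonds, summed at the reactant end of the path, then at the transition state, then at the product end: C4 (C4-C7 and C4-H4): 0.94, 0.57, 0.93, with its lowest value at the transition state; H4 (H4-O5 and C4-H4): 0.94, 0.70, 0.86, with its lowest value at the transition state. Where a labelled atom with two or more changing bonds is more negative at the transition state than at either end of the path, the sum of these bonds' orders is lowest at the transition state, by 0.10 or more against both ends, in 95 of every 100 such atoms in the steps computed for this set as this one was, neither lowest nor highest by that much in 5, and highest in 0; C4 belongs to the 95 with the lowest sum at the transition state.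

For this transfer of H4 across the ring of four atoms, with the carbon-carbon bond made in the same step, the calculation gives a 79.2 kcal/mol barrier in electronic energy above the separated molecules at ωB97M-V/def2-TZVP//B3LYP-D3(BJ)/def2-SVP in the gas phase.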